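`N[O:1][C:7](N)=O.C/[CH:2]=[N:3]\O`

Amino groups sit on C7 and on O1 of the carbamate `N[O:1][C:7](N)=O`, and a methyl group sits on C2 and a hydroxyl group on N3 of the oxime `C/[CH:2]=[N:3]\O`; the two molecules react to give `C[CH:2]([N:3](O)[C:7](N)=O)[O:1]N`. The bonds that change in this step: a carbon-nitrogen bond forms, a carbon-oxygen bond forms, a carbon-oxygen bond breaks and a carbon-nitrogen double bond becomes a single bond; the members of its class, steps that start from two molecules, drawn from a public data set and recomputed here, share this pattern. The class takes in which changing bonds share an atom and leaves out all else in a structure; in size the members go up to 10 non-hydrogen atoms. C7 is the carbonyl carbon of the carbamate, and O1 is its single-bonded oxygen, the link between C7 and the nitrogen of the amino group on O1. In the oxime, C2 bears one hydrogen beside its methyl group, and C2-N3 is the double bond. Two atoms of each molecule take part: O1 and C7 of the carbamate, C2 and N3 of the oxime. C7-O1 breaks, N3-C7 forms as a new bond, C2-O1 forms as a new bond, and C2-N3 drops to a single bond. At the saddle point the reacting atoms C2, N3, C7 and O1 form a ring of four atoms. In the product, N3 bears the hydroxyl group and the carbonyl group of C7 with its amino group, and C2 bears the aminooxy group through O1 beside its methyl group and hydrogen. Barriers from the separated molecules, in electronic energy, in the gas phase, on geometries optimised at B3LYP-D3(BJ)/def2-SVP. At M06-2X/def2-TZVP this step's barrier is 51.4 kcal/mol, at ωB97M-V/def2-TZVP 49.0 kcal/mol: a move by -2.4 kcal/mol. That move has a median of -2.6 kcal/mol in its class (70 steps computed alike) and runs from -3.7 kcal/mol to -1.7 kcal/mol in eight of ten: this step lies inside that span. To estimate the barrier at ωB97M-V/def2-TZVP of a next step computed alike, take its barrier at M06-2X/def2-TZVP, add the median of the class and keep 1.1 kcal/mol as allowance; eight of ten or more of the counted steps lay inside. This step itself: 51.4 kcal/mol at M06-2X/def2-TZVP against 49.0 kcal/mol at ωB97M-V/def2-TZVP, 2.4 kcal/mol apart; with the median added 48.8 kcal/mol, 0.2 kcal/mol apart: within the allowance. This step belongs to the 70 steps counted.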